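I begin with what the forecaster had. It saw the structures, the bonds that change, the level and the medium. It saw no number of the calculation. I take the same view: `C[C:8](C(=O)[N:6](N)[CH:3](C)C)=[O:9]>>C[C:8](/C([O-])=[N:6]/N)=[O+:9]/[CH:3](C)C`.

On the left, C3 is a secondary carbon with two methyl groups. C3 is bonded to N6. N6 also bears an amino group and the amide carbon. The amide carbon is joined to C8, and C8 bears a methyl group and a double bond to O9. On the right, C3 is bonded to O9. So C3-N6 breaks and C3-O9 forms. O9 now has a formal plus charge, and the former amide oxygen has a formal minus charge. Those are the structures. I fix them and go on to the reasoning.

The forecaster pictured a substitution at C3, with O9 as internal nucleophile and N6 as leaving group. The forecaster reasoned that a secondary carbon would migrate with difficulty. The forecaster reasoned that the separated charges would be poorly stabilized. The forecaster concluded that the step would be strongly endothermic. The transition state should therefore resemble the product and be late. The forecaster expected C3-O9 to be well on its way and C3-N6 to be substantially broken. The forecaster concluded with one figure for the barrier and one distance for each of the two bonds.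

Now I turn to the calculation. Its saddle point has a single imaginary frequency of 355i cm-1.

First the bond that goes. The calculation has C3-N6 at 1.48 Å at the reactant end of the path. Next comes C3-N6 at 2.56 Å at the transition state. The forecast of 2.25 Å for C3-N6 was 0.31 Å too short.

Then the bond that comes. The path ends with C3-O9 at 1.46 Å at the product end of the path. Back up the path I find C3-O9 at 2.17 Å at the transition state. The forecast of 1.95 Å for C3-O9 was 0.22 Å too short.

Bond orders next. By bond order is meant the Wiberg bond order in the IAO basis, by charge the IAO charge, at B3LYP-D3(BJ)/def2-SVP. I note a C3-O9 bond order of 0.28 at the transition state and a C3-N6 bond order of 0.19. Beside them stands a C8-O9 bond order of 1.70. C3-O9 stands at 32% of its change in bond order. C3-N6 stands at 81% of its change in bond order. The two forming and breaking bonds have made 56% of their change in bond order on average. The blind forecast that the transition state would be late does not hold: this is a central transition state.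

Now the sequence. Along the path C3-N6 changes before C3-O9. At the transition state, C3-N6 is further along than C3-O9. I also note a synchronicity of 0.56 at the transition state. The path has a single stage. Then the imaginary mode. Of the stretching of the two forming and breaking bonds in the imaginary mode, C3-O9 makes up 91%.

Charges come next, each beside its reactant value. I take the migrating carbon: 0.02 e on C3 at the reactant end of the path and 0.12 e on C3 at the transition state. I take the atom it departs: -0.08 e on N6 at the reactant end of the path and -0.32 e on N6 at the transition state.

Energies now. Energies are given in electronic energy at ωB97M-V/def2-TZVP//B3LYP-D3(BJ)/def2-SVP in the gas phase, unless something else is named, and a barrier is counted from the minimum at the reactant end of the path. The two minima first: the calculation gives a 37.4 kcal/mol reaction energy in electronic energy between the minima at the two ends of the path at ωB97M-V/def2-TZVP//B3LYP-D3(BJ)/def2-SVP in the gas phase. Now the climb: the path arrives at a 69.4 kcal/mol barrier in electronic energy above the minimum at the reactant end of the path at ωB97M-V/def2-TZVP//B3LYP-D3(BJ)/def2-SVP in the gas phase. The blind forecast of 55.0 kcal/mol for the barrier in electronic energy above the minimum at the reactant end of the path at ωB97M-V/def2-TZVP//B3LYP-D3(BJ)/def2-SVP in the gas phase was 14.4 kcal/mol too low.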